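`Br/[CH:1]=[CH:9]/[CH2:7][N:8]=[N+:4]=[N-:6]>>Br[C@@H:1]([N:6]=[N+:4]=[N-:8])[CH:9]=[CH2:7]`

`O=[N+]([O-])c1cccc(/[CH:1]=[CH:9]/[CH2:7][N:8]=[N+:4]=[N-:6])c1>>O=[N+]([O-])c1cccc([C@H:1]([N:6]=[N+:4]=[N-:8])[CH:9]=[CH2:7])c1`

The two reactions shown share their class: either one, taken from left to right as drawn, is a [3,3]-sigmatropic shift of an allylic azide (Winstein rearrangement).

The bromo member and the 3-nitrophenyl member share a working part: a chain of three carbons, C1, C9 and C7, and an azide of three nitrogens, N8, N4 and N6. On the left-hand side of each reaction, the azide is bonded through N8 to the methylene carbon C7, and a trans double bond joins C9 to C1. On the right-hand side, the azide is bonded through its other end, N6, to C1, and C7 has become the terminal carbon of a vinyl group. The right-hand side has the new bond N6-C1, and N8-C7 is gone. C9-C1 drops to a single bond, and C7-C9 rises to a double bond.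

The one group that is changed is the group on C1. In the bromo member it is a bromine atom. In the 3-nitrophenyl member it is a benzene ring joined to C1 through a ring carbon, with a nitro group in the meta position to that carbon. On both sides of each reaction, the group stands directly on C1, an atom whose bonds change: on the left it is on an alkene carbon, and on the right it shares a carbon with the azide. The nitro group of the 3-nitrophenyl member stands further off, out on the ring.

The four numbers rest on the structures optimised in the gas phase; the reaction energies compared are electronic ones, from the single level B3LYP-D3(BJ)/def2-SVP; one definition serves both members: right-hand side less left-hand side, taken between the reactant and the product, each at its lowest located minimum; reaction energies are ranked with their signs, the more negative being the lower, and not ranked at 1.0 kcal/mol or less apart.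

In the gas phase the reaction energy of the bromo member is -1.7 kcal/mol and that of the 3-nitrophenyl member 4.2 kcal/mol; the bromo member's reaction energy is the lower of the two, by 5.9 kcal/mol.

In a conductor-like polarizable continuum model of toluene the bromo member shows a reaction energy of -1.3 kcal/mol, the 3-nitrophenyl member one of 4.9 kcal/mol: a difference of 6.2 kcal/mol, and the bromo member lies lower.

On paper, the 3-nitrophenyl member's reaction forwards and the bromo member's backwards add up to an exchange, whose energy is the 3-nitrophenyl member's reaction energy less the bromo member's.

From the gas phase to the conductor-like model of toluene, +0.4 kcal/mol is the shift of the bromo member's reaction energy and +0.7 kcal/mol that of the 3-nitrophenyl member's; with its sign, the difference is +5.9 kcal/mol before and +6.2 kcal/mol after the change, 0.3 kcal/mol apart.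

The count for this class covers 71 pairs built from 50 reactions: the median shift of a reaction energy is 0.4 kcal/mol in size, the median change of a difference 0.4 kcal/mol; eight in ten differences change by 0.8 kcal/mol or less; for the 51 pairs that can be ranked in the gas phase, the ranking in the conductor-like model of toluene is the same in 49, reversed in none and too close to call in 2; that count includes this pair.

In the case of one more pair from this class, take the difference in the conductor-like model of toluene to be its value in the gas phase: within 0.8 kcal/mol of that value eight times out of ten; the lower member stays the lower in 49 of 51 pairs that can be ranked; for a single reaction energy the median shift, 0.4 kcal/mol, is not above the 0.4 kcal/mol by which a difference changes; whether the continuum model is right in itself, these counts do not say.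

Held against that rule, this pair's difference changes by 0.3 kcal/mol, within the rule's 0.8 kcal/mol; the bromo member stays the lower member, in the gas phase and in the conductor-like model of toluene.

How often such an estimate holds was counted on some computed cases of the class; for further cases it may hold less often.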